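Isobutyl member: `CC(C)C[N+:9]([B-:7](Cl)(Cl)[CH2:5][CH:3]=[CH2:8])=[CH2:2]>>CC(C)C[N:9]([B:7](Cl)Cl)[CH2:2][CH2:8][CH:3]=[CH2:5]`

Tert-butyl member: `CC(C)(C)[N+:9]([B-:7](Cl)(Cl)[CH2:5][CH:3]=[CH2:8])=[CH2:2]>>CC(C)(C)[N:9]([B:7](Cl)Cl)[CH2:2][CH2:8][CH:3]=[CH2:5]`

Taken from left to right as drawn, each of the two reactions is a transfer of the allyl group from boron to the imine carbon within the adduct of an allylborane with an imine, over a ring of six, giving an aminoborane.

Same in both reactions: the labelled atoms N9, B7, C2, C3, C5 and C8, and every bond change among them. The left-hand side of each member is an adduct with a nitrogen-boron bond. There N9 has a formal plus charge and a double bond to the methylene carbon C2, while B7 has a formal minus charge, two chlorines and the allyl chain attached through C5. The double bond of that chain lies between C3 and the terminal carbon C8. The right-hand side of each member is a neutral aminoborane, with no formal charges. Its butenyl chain is attached to N9 and linked in the sequence C2, C8, C3, C5, with a terminal double bond. New on the right: C8-C2, which forms. Gone from the left: C5-B7, which breaks. N9-C2 drops to a single bond, C8-C3 drops to a single bond, and C3-C5 rises to a double bond. The changed group is the alkyl group: isobutyl in the isobutyl member, tert-butyl in the tert-butyl member. On each side it sits directly on N9, an atom whose bonds change, and next to C2 and B7.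

A reaction energy is, for both members, the difference between the reactant and the product, each at its lowest located minimum, left-hand side subtracted from right-hand side; the same structures, those optimised at B3LYP-D3(BJ)/def2-SVP, are used at both levels; the reaction energies compared are electronic ones, for the gas phase; which member has the lower, that is the more negative, reaction energy is said only for differences above 1.0 kcal/mol.

The isobutyl member has a reaction energy of -23.2 kcal/mol at B3LYP/def2-SVP, the tert-butyl member one of -19.4 kcal/mol; the difference comes to 3.8 kcal/mol, and the lower value belongs to the isobutyl member.

The reaction energies at B3LYP-D3(BJ)/def2-SVP are -20.9 kcal/mol (the isobutyl member) and -17.8 kcal/mol (the tert-butyl member); the two differ by 3.1 kcal/mol, with the isobutyl member the lower.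

Subtracting the isobutyl member's reaction energy from the tert-butyl member's gives the energy of a formal exchange: the tert-butyl member's reaction forwards, the isobutyl member's backwards.

The isobutyl member's reaction energy shifts by +2.3 kcal/mol between B3LYP/def2-SVP and B3LYP-D3(BJ)/def2-SVP; the tert-butyl member's shifts by +1.6 kcal/mol; the difference was +3.8 kcal/mol and becomes +3.1 kcal/mol: a change of 0.7 kcal/mol.

The count for this class covers 182 pairs built from 134 reactions: a reaction energy shifts by 0.6 kcal/mol in the median, a difference by 0.6 kcal/mol (sizes only); eight in ten differences change by 1.5 kcal/mol at most; 123 pairs can be ranked at B3LYP/def2-SVP, and at B3LYP-D3(BJ)/def2-SVP the ranking is unchanged in 85, reversed in 3 and lost, as too close, in 35; this pair was itself counted for the class.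

In the case of one more pair from this class, take the difference at B3LYP-D3(BJ)/def2-SVP to be its value at B3LYP/def2-SVP: within 1.5 kcal/mol of that value eight times out of ten; the lower member stays the lower in 85 of 123 pairs that can be ranked; single reaction energies are shifted no more than differences in this class: 0.6 kcal/mol against 0.6 kcal/mol in the median; what is measured is the change of level, not the error of either level.

This pair's own difference changes by 0.7 kcal/mol between the two settings, within the rule's 1.5 kcal/mol; the ranking is the same both times: the isobutyl member lies lower at B3LYP/def2-SVP and at B3LYP-D3(BJ)/def2-SVP.

How often such an estimate holds was counted on some computed cases of the class; for further cases it may hold less often.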